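Drawn as `C/[N+:9]([CH2-:2])=[CH:8]/C.COC(=O)OC[C:1]#[CH:7]>>COC(=O)OC[C:1]1=[CH:7][C@H:8](C)[N:9](C)[CH2:2]1`, the reaction joins the azomethine ylide `[CH2-:2]/[N+:9](C)=[CH:8]\C` to the alkyne `[CH:7]#[C:1]COC(=O)OC`. In the ylide, C8 carries a methyl group and a hydrogen, N9 carries a methyl group, and C2 is a bare methylene end. In the alkyne, C7 is the terminal carbon with its hydrogen, and C1 carries a methylene group, which in turn carries the methoxycarbonyloxy group through its oxygen. The second member, `[CH:7]#[C:1]Cc1ccoc1`, has the same alkyne and the same methylene, with a 3-furyl group on that methylene in place of the methoxycarbonyloxy group. The ylide stays the same in both. The one change sits on the methylene next to C1, and no reacting atom carries it. Two bonds form, C8-C7 and C2-C1, the C8-N9 double bond drops to a single bond, and the product `COC(=O)OC[C:1]1=[CH:7][C@H:8](C)[N:9](C)[CH2:2]1` holds a ring of five atoms, with C1 and C7 joined by a double bond.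

The forecaster reasoned that the electron-rich ylide would attack an alkyne whose empty orbital lay low. The forecaster expected the oxygen on the propargylic carbon to pull density out of the triple bond by induction. The carbonyl beyond that oxygen should add to this pull and make the alkyne a slightly better partner for the ylide. The forecaster thought the 3-furyl group would leave the alkyne about as reactive as a simple alkyl-substituted one. The forecaster concluded that the methoxycarbonyloxy member would have the lower barrier, and it guessed at the size of the gap.

Here the level is ωB97M-V/def2-TZVP//B3LYP-D3(BJ)/def2-SVP in the gas phase, energies are told in electronic energy and a barrier is measured from the separated molecules, save where something else is named. The blind forecast that the methoxycarbonyloxy member would have the lower barrier holds: the barrier in electronic energy above the separated molecules at ωB97M-V/def2-TZVP//B3LYP-D3(BJ)/def2-SVP in the gas phase for the 3-furyl member, 0.9 kcal/mol, is higher than that for the methoxycarbonyloxy member, -1.9 kcal/mol. On the gap itself, the blind forecast of 1.5 kcal/mol for the gap by which the methoxycarbonyloxy member would lie below the other, both barriers taken in electronic energy above the separated molecules at ωB97M-V/def2-TZVP//B3LYP-D3(BJ)/def2-SVP in the gas phase, came out 1.3 kcal/mol too small, which counts as a hit. Side by side, the barrier in electronic energy above the separated molecules at ωB97M-V/def2-TZVP//B3LYP-D3(BJ)/def2-SVP in the gas phase of the 3-furyl member lies 2.8 kcal/mol above that of the methoxycarbonyloxy member.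

At each transition state the reacting atoms form a ring of five atoms. For what follows, by bond order is meant the Wiberg bond order in the IAO basis, by charge the IAO charge, at B3LYP-D3(BJ)/def2-SVP. The transition state is early in both members. The methylene that carries the varied group stands on C1. The next bond to ask about is C2-C1. In the computed structures, C2-C1 at the transition state of the 3-furyl member, 2.48 Å, is shorter than that bond at the transition state of the methoxycarbonyloxy member, 2.56 Å. Each member's own two new bonds come next. C2-C1 at the transition state of the methoxycarbonyloxy member, 2.56 Å, is longer than C8-C7, 2.47 Å. C8-C7 at the transition state of the 3-furyl member, 2.49 Å, and C2-C1, 2.48 Å, are about the same, and at the transition state of the 3-furyl member, C2-C1 and C8-C7 are about equally far along. Across the pair, the two members are about the same in the C8-C7 distance, the charge on C8, the charge on C2 and the charge on C1, all at the transition state. At the terminal alkyne carbon, the charge on C7 at the transition state of the 3-furyl member, -0.28 e, is more negative than that at the transition state of the methoxycarbonyloxy member, -0.25 e. Where the step ends, the reaction energy in electronic energy between the separate, relaxed molecules of the two sides at ωB97M-V/def2-TZVP//B3LYP-D3(BJ)/def2-SVP in the gas phase for the 3-furyl member, -86.5 kcal/mol, is higher than that for the methoxycarbonyloxy member, -88.0 kcal/mol.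

Does the C2-C1 distance at the transition state go along with the barrier here?

In this pair the lower barrier in electronic energy above the separated molecules at ωB97M-V/def2-TZVP//B3LYP-D3(BJ)/def2-SVP in the gas phase goes with the longer C2-C1 distance at the transition state.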